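`N#CC[C@H:4]1[CH2:1][O:6][C:5]1=O`

A: Two bonds have to break, C4-C1 and O6-C5, and none has to form between atoms that start apart. C4-C5 rises to a double bond, and C1-O6 rises to a double bond. The whole step is `N#CC[C@H:4]1[CH2:1][O:6][C:5]1=O>>N#CC[CH:4]=[C:5]=O.[CH2:1]=[O:6]`.

B: Start with what is drawn. What does the reactant look like?

A: The reactant `N#CC[C@H:4]1[CH2:1][O:6][C:5]1=O` is a four-membered ring. Going round it, C4 is joined to C1, C1 to O6, O6 to C5, and C5 back to C4. C5 carries the carbonyl oxygen, C1 is a methylene, and C4 carries the cyanomethyl side chain.

B: Are the two bonds that break opposite edges of that ring?

A: Yes. C4-C1 and O6-C5 share no atom, so the ring splits into two pairs of atoms. C4 and C5 stay joined and leave as `N#CCC=C=O`, which keeps the carbonyl oxygen and the side chain. C1 and O6 stay joined and leave as `C=O`. The cyano group and its methylene hold none of the bonds that change.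

B: Then the open questions are plain. How high is the barrier, where on the path does the transition state lie, and where along the path is each breaking bond half changed?

A: We need our terms for that. Unless something else is named, an energy here is an electronic energy at B3LYP-D3(BJ)/def2-SVP in the gas phase, and a barrier is counted from the minimum at the reactant end of the path. Also, charges are IAO charges and bond orders are Wiberg bond orders in the IAO basis.

B: Then take the highest point of the path. What do the two breaking bonds look like there?

A: In the calculation, at 62% of the stretch of the path in which the bonds change the electronic energy at B3LYP-D3(BJ)/def2-SVP in the gas phase is 59.9 kcal/mol above the minimum at the reactant end of the path, with C4-C1 at 2.18 Å (bond order 0.38), O6-C5 at 1.91 Å (0.35).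

B: Where does that put the transition state?

A: The transition state comes at 62% of the stretch of the path in which the bonds change, and judged by how far the bond changes have come, the transition state is late.

B: And the height?

A: The path has a barrier in electronic energy above the minimum at the reactant end of the path at B3LYP-D3(BJ)/def2-SVP in the gas phase that comes to 59.9 kcal/mol. Beside it stands a barrier in electronic energy above the minimum at the reactant end of the path at ωB97M-V/def2-TZVP//B3LYP-D3(BJ)/def2-SVP in the gas phase that comes to 63.6 kcal/mol.

B: Now the two breaking bonds, each on its own. Where along the path is each half changed?

A: C4-C1 is half changed at 55% of the stretch of the path in which the bonds change, and O6-C5 is half changed at 50% of that stretch.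

B: In how many stages does the path run?

A: The path runs in one stage.

B: Then what is left of C4-C1 and O6-C5 at the product end of the stretch?

A: With the two fragments separating, at 99% of the stretch of the path in which the bonds change the electronic energy at B3LYP-D3(BJ)/def2-SVP in the gas phase is 45.2 kcal/mol above the minimum at the reactant end of the path, with C4-C1 at 2.54 Å (bond order 0.07), O6-C5 at 2.36 Å (0.04).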